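Bonds to settle in `Fc1cccc([B:3](c2cccc(F)c2)[CH2:4][C:2]#[N:9])c1>>Fc1cccc([B:3](c2cccc(F)c2)[N:9]=[C:2]=[CH2:4])c1`: B3-N9 forms and B3-C4 breaks. I read the drawing again, atom by atom. C4-C2 rises to a double bond. C2-N9 is drawn triple in the reactant and double in the product. The atoms C4, C2 and N9 stay linked as a chain, and B3 moves from one end of it to the other.

Now the change. I put a second member beside this one. `[N:9]#[C:2][CH2:4][B:3](c1cccc(F)c1)c1cccc(F)c1` carries two 3-fluorophenyl groups on B3. `[N:9]#[C:2][CH2:4][B:3](C1CC1)C1CC1` carries two cyclopropyl groups on B3. Nothing else differs. The varied groups sit directly on B3, the atom where B3-N9 forms and B3-C4 breaks.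

Three things are open. How high is the barrier in each member? What do the two bonds on B3 look like at the transition state? Where does each step end?

I take the barrier now, and I need energies for that. The level here is ωB97M-V/def2-TZVP//B3LYP-D3(BJ)/def2-SVP in the gas phase and the kind of energy electronic energy, save where another is named; a barrier is measured from the reactant at its lowest located minimum. I have made one edit, the groups on B3, and in the calculation going from the cyclopropyl member to the 3-fluorophenyl member lowers the barrier in electronic energy above the reactant at its lowest located minimum at ωB97M-V/def2-TZVP//B3LYP-D3(BJ)/def2-SVP in the gas phase by 4.1 kcal/mol, from 31.0 kcal/mol to 26.9 kcal/mol.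

On to the two transition states. The bond orders are of Wiberg's kind, in the IAO basis and the charges are IAO charges, at B3LYP-D3(BJ)/def2-SVP. The transition state is central in both members.

The bond to ask about now is B3-C4, the one being broken. Then comes B3-N9, the one being made. Then I go to the two ends of the chain, C4 and N9. How do the two members stand on these? Here the answer is plain: the two members are about the same in the B3-N9 distance, the B3-C4 distance, the charge on C4 and the charge on N9, all at the transition state.

That leaves B3 itself, the atom that bears the edit. What charge does it carry? The calculation places 0.31 e on B3 at the transition state of the cyclopropyl member and 0.29 e on B3 at the transition state of the 3-fluorophenyl member.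

Now I go to the products, `[CH2:4]=[C:2]=[N:9][B:3](c1cccc(F)c1)c1cccc(F)c1` and `[CH2:4]=[C:2]=[N:9][B:3](C1CC1)C1CC1`. Each holds the chain of C4, C2 and N9, with boron now on N9. Where does each step end in energy? For the whole step, the reaction energy in electronic energy between the reactant and the product, each at its lowest located minimum at ωB97M-V/def2-TZVP//B3LYP-D3(BJ)/def2-SVP in the gas phase for the cyclopropyl member, 2.2 kcal/mol, is higher than that for the 3-fluorophenyl member, -0.5 kcal/mol.

One check remains: the two barriers once more, at the level of the geometries. The barrier in electronic energy above the reactant at its lowest located minimum at B3LYP-D3(BJ)/def2-SVP in the gas phase for the cyclopropyl member, 31.2 kcal/mol, is higher than that for the 3-fluorophenyl member, 28.0 kcal/mol.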